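Which way round does this azide add across this alkene, and how high is the barrier each way?

Good question, and the place to begin is the drawing. The azide `C[Si](C)(C)C[N:9]=[N+:5]=[N-:3]` has three nitrogens in a row. N9 carries the silylmethyl group, N5 stands in the middle, and N3 is the terminal nitrogen with nothing else on it. The alkene `CO[CH:4]=[CH2:7]` has two carbons joined by a double bond. C4 carries the methoxy group through its oxygen, and C7 is a bare methylene end.

Each end of the azide must find one end of the alkene, and a five-membered ring closes. That can happen in two ways. In `C[Si](C)(C)C[N:9]=[N+:5]=[N-:3].CO[CH:4]=[CH2:7]>>CO[C@@H:4]1[N:3]=[N:5][N:9](C[Si](C)(C)C)[CH2:7]1`, N9-C7 forms and N3-C4 forms. The methoxy-bearing carbon sits on the terminal nitrogen here, the path is called substituted carbon at terminal nitrogen, and its ring is `CO[C@H]1CN(C[Si](C)(C)C)N=N1`. In `C[Si](C)(C)C[N:9]=[N+:5]=[N-:3].CO[CH:4]=[CH2:7]>>CO[C@H:4]1[N:9](C[Si](C)(C)C)[N:5]=[N:3][CH2:7]1`, N9-C4 forms and N3-C7 forms. The methoxy-bearing carbon now sits on the nitrogen with the silylmethyl group, the path is called substituted carbon at substituted nitrogen, and its ring is `CO[C@@H:4]1[CH2:7][N:3]=[N:5][N:9]1C[Si](C)(C)C`. On both paths C7-C4 drops to a single bond and N9-N5 drops to a single bond.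

Here is how a forecaster reasoned from the structures alone. The forecaster reasoned that the oxygen lone pair would push density onto C7 and that C7 would be the nucleophilic end of the alkene. C4 was thought to carry partial positive character. It reasoned that N3 would be the electrophilic end of the azide and that N9 would be the more nucleophilic nitrogen. Matching these ends would pair N3 with C7 and N9 with C4. The forecaster expected that the substituted carbon at substituted nitrogen path would have the lower barrier. It also expected that the opposite pairing would be an electronic mismatch, and it guessed a figure for the gap.

Unless something else is named, an energy here is an electronic energy at ωB97M-V/def2-TZVP on geometries from B3LYP-D3(BJ)/def2-SVP in the gas phase and a barrier is counted from the separated molecules. As to the two barriers, the blind forecast that the substituted carbon at substituted nitrogen path would have the lower barrier holds: the barrier in electronic energy above the separated molecules at ωB97M-V/def2-TZVP//B3LYP-D3(BJ)/def2-SVP in the gas phase on the substituted carbon at substituted nitrogen path, 20.0 kcal/mol, is lower than that on the substituted carbon at terminal nitrogen path, 22.9 kcal/mol. The blind forecast of 3.5 kcal/mol for the gap by which the substituted carbon at substituted nitrogen path would lie below the other, both barriers taken in electronic energy above the separated molecules at ωB97M-V/def2-TZVP//B3LYP-D3(BJ)/def2-SVP in the gas phase, came out 0.6 kcal/mol too large, which counts as a hit.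

Now follow each path to its saddle point, where the reacting atoms form a ring of five atoms. The bond orders are of Wiberg's kind, in the IAO basis and the charges are IAO charges, at B3LYP-D3(BJ)/def2-SVP. Take the terminal nitrogen path: N9-C7 at the transition state of the substituted carbon at terminal nitrogen path, 2.10 Å, is shorter than N3-C4, 2.19 Å. For the pair of new bonds on this path, N9-C7 and N3-C4 are about equally far along at the transition state of the substituted carbon at terminal nitrogen path. Turning to the other path, N3-C7 at the transition state of the substituted carbon at substituted nitrogen path, 2.14 Å, is shorter than N9-C4, 2.19 Å. On where the saddle points sit along their paths, the transition state is early in both paths.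

Now put the two barriers side by side. The barrier in electronic energy above the separated molecules at ωB97M-V/def2-TZVP//B3LYP-D3(BJ)/def2-SVP in the gas phase of the substituted carbon at substituted nitrogen path lies 2.9 kcal/mol below that of the substituted carbon at terminal nitrogen path. The substituted carbon at substituted nitrogen path is favoured over the substituted carbon at terminal nitrogen path, of the paths computed.

What differs between the two saddle points, atom by atom? At the substituted nitrogen, the charge on N9 at the transition state of the substituted carbon at terminal nitrogen path, -0.18 e, is more positive than that at the transition state of the substituted carbon at substituted nitrogen path, -0.22 e. At the terminal nitrogen, the charge on N3 at the transition state of the substituted carbon at terminal nitrogen path, -0.23 e, is more negative than that at the transition state of the substituted carbon at substituted nitrogen path, -0.20 e. The alkene carbons on the terminal nitrogen path carry a charge of 0.05 e on C4 at the transition state of the substituted carbon at terminal nitrogen path and a charge of -0.28 e on C7. Those on the other path carry a charge of 0.10 e on C4 at the transition state of the substituted carbon at substituted nitrogen path and a charge of -0.36 e on C7.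

Beyond the saddle points lie the closed rings. The reaction energy in electronic energy between the separate, relaxed molecules of the two sides at ωB97M-V/def2-TZVP//B3LYP-D3(BJ)/def2-SVP in the gas phase on the substituted carbon at substituted nitrogen path, -34.0 kcal/mol, is lower than that on the substituted carbon at terminal nitrogen path, -30.9 kcal/mol. For comparison, the barrier in electronic energy above the separated molecules at B3LYP-D3(BJ)/def2-SVP in the gas phase on the substituted carbon at terminal nitrogen path, 15.6 kcal/mol, is higher than that on the substituted carbon at substituted nitrogen path, 13.6 kcal/mol.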